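`C[C:7](C)(/[CH:1]=[CH:6]/c1ccc(Cl)cc1)[S:5][C:8]#[N:9]`

Let us start at the board with what the drawing gives us. C7 carries two methyl groups and is bonded to S5. S5 carries the cyano group, C8 and N9. C7 is also joined to C1, and C1 is double-bonded to C6, which bears the chlorophenyl ring. We write the step out in full: `C[C:7](C)(/[CH:1]=[CH:6]/c1ccc(Cl)cc1)[S:5][C:8]#[N:9]>>C[C:7](C)=[CH:1][C@H:6](c1ccc(Cl)cc1)[N:9]=[C:8]=[S:5]`. Reading across it, we see that N9-C6 forms and S5-C7 breaks. C7-C1 and S5-C8 rise to double bonds, C1-C6 drops to a single bond, and C8-N9 drops from a triple to a double bond. As drawn, from left to right, this step is a [3,3]-sigmatropic rearrangement of an allylic cyanate or thiocyanate to an isocyanate or isothiocyanate.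

What would we say from these structures alone? The forecaster reasoned that the tertiary S5-C7 bond should be weak. It reasoned that the methyl groups on C7 should stabilise a positive charge there, and that a positive charge at C6 would be benzylic. The forecaster expected bond breaking at S5-C7 to run ahead of bond formation at N9-C6. It argued that the charge separation would never be complete. The forecaster expected a single stage through one transition state, with no intermediate on the way. It thought that the tertiary centre and the benzylic position should lower the barrier below that of an unsubstituted allylic thiocyanate. The forecaster reasoned that the isothiocyanate should be more stable than the thiocyanate and that the lost conjugation with the ring should offset part of that, so the transition state should lie central on the path.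

Now we walk the path, and we agree on our conventions first. Charges are IAO charges and bond orders are Wiberg bond orders in the IAO basis. Unless something else is named, barriers are counted from the minimum at the reactant end of the path and given in electronic energy, in the gas phase, at B3LYP-D3(BJ)/def2-SVP.

Our eyes stay on N9-C6 and S5-C7: once 51% of the stretch of the path in which the bonds change lies behind, the electronic energy at B3LYP-D3(BJ)/def2-SVP in the gas phase has come to 13.0 kcal/mol above the minimum at the reactant end of the path; N9-C6 measures 2.41 Å (bond order 0.15), S5-C7 measures 2.85 Å (0.21).

Where does the transition state lie? 65% of the stretch of the path in which the bonds change lies before the transition state.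

How high is that saddle? The calculation gives a barrier that comes to 22.8 kcal/mol in electronic energy above the minimum at the reactant end of the path at ωB97M-V/def2-TZVP//B3LYP-D3(BJ)/def2-SVP in the gas phase. The path we are walking carries a barrier that comes to 13.7 kcal/mol in electronic energy above the minimum at the reactant end of the path at B3LYP-D3(BJ)/def2-SVP in the gas phase. On the height, the blind forecast of 24.0 kcal/mol for the barrier in electronic energy above the minimum at the reactant end of the path at B3LYP-D3(BJ)/def2-SVP in the gas phase proved 10.3 kcal/mol too high.

And its character, judged by bond order? The blind forecast that the transition state would be central holds: at the transition state the two forming and breaking bonds stand, on average, at 57% of their change in bond order; under 40% counts as early and over 60% as late, so it is central; the per cent of the stretch measures something else, the place on the way.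

Do S5-C7 and N9-C6 change together or one after the other? The blind forecast that S5-C7 would change before N9-C6 along the path holds: along the path N9-C6 lags behind S5-C7. Placed on the stretch, S5-C7 reaches half of its change at 28% of the stretch of the path in which the bonds change, and N9-C6 reaches half of its change at 77% of that stretch.

How many stages does that make? The blind forecast that the path would run in one stage holds: along the path the bonds change in one stage.

Next we look again at N9-C6 and S5-C7: once 99% of the stretch of the path in which the bonds change lies behind, the electronic energy at B3LYP-D3(BJ)/def2-SVP in the gas phase has come to 2.4 kcal/mol above the minimum at the reactant end of the path; N9-C6 measures 1.52 Å (bond order 0.86), S5-C7 measures 3.26 Å (0.01).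

At 99% of that stretch the path is not yet at its end: the energy there lies 10.0 kcal/mol above the minimum at the product end of the path. The step as a whole carries a reaction energy that comes to -7.6 kcal/mol in electronic energy between the minima at the two ends of the path at B3LYP-D3(BJ)/def2-SVP in the gas phase. B3LYP-D3(BJ)/def2-SVP puts this step's reaction energy too low: on the same geometries ωB97M-V/def2-TZVP gives -1.7 kcal/mol.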